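Here is today's case: `c1cncc(/[CH:9]=[CH:5]/[CH2:7][S:3][C:1]#[N:8])c1>>c1cncc([C@H:9]([N:8]=[C:1]=[S:3])[CH:5]=[CH2:7])c1`. The forecaster thought of a cyclic rearrangement in which the thiocyanate group would migrate across the allyl unit. As drawn, from left to right, this step is a [3,3]-sigmatropic rearrangement of an allylic cyanate or thiocyanate to an isocyanate or isothiocyanate.

Read the drawing with me. S3 stands between C7 and the cyano carbon C1, and N8 is the nitrogen of that cyano group. C7 is the methylene end of the allyl unit, C5 is its middle carbon, and C9 carries the pyridine ring. What has to change? N8-C9 forms and S3-C7 breaks. C5-C9 drops to a single bond and N8-C1 drops from a triple to a double bond, while C7-C5 and C1-S3 each rise to a double bond.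

Now, what about the ring on C9? The forecaster reasoned that the ring could stabilise charge at C9 in the transition state. It judged that a pyridine ring would do this less well than a phenyl ring, so it expected a barrier a little above the usual range for such migrations. And the geometry? The forecaster expected the weak sulfur-carbon bond to stretch to a long partial distance, and it expected the shorter, stiffer nitrogen-carbon bond to be still forming. Where on the path would the transition state lie? The forecaster reasoned that bond breaking would be ahead of bond formation. It also thought that the lost conjugation of the ring would delay the transition state, so it judged the transition state to be central.

Let us turn to the calculation. What follows is free energy (harmonic, 1 atm) at ωB97M-V/def2-TZVP on geometries from B3LYP-D3(BJ)/def2-SVP in the gas phase, with each barrier counted from the minimum at the reactant end of the path, wherever nothing else is named. At the saddle point the reacting atoms form a ring of six atoms, and the structure has a single imaginary frequency of 222i cm-1.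

How high is the climb? The calculation gives a barrier of 27.0 kcal/mol above the minimum at the reactant end of the path, in free energy (harmonic, 1 atm) at ωB97M-V/def2-TZVP//B3LYP-D3(BJ)/def2-SVP in the gas phase. The blind forecast of 28.0 kcal/mol for the barrier in free energy (harmonic, 1 atm) above the minimum at the reactant end of the path at ωB97M-V/def2-TZVP//B3LYP-D3(BJ)/def2-SVP in the gas phase was 1.0 kcal/mol too high, which counts as a hit. And what separates the two ends? Next comes a 0.0 kcal/mol reaction energy between the minima at the two ends of the path, in free energy (harmonic, 1 atm) at ωB97M-V/def2-TZVP//B3LYP-D3(BJ)/def2-SVP in the gas phase.

Take the new bond now. The product carries N8-C9 measuring 1.44 Å at the product end of the path, and the saddle point has N8-C9 measuring 2.11 Å at the transition state. The forecast of 2.15 Å for N8-C9 was 0.04 Å too long, which counts as a hit.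

What about the breaking bond? The optimised structures have S3-C7 measuring 1.88 Å at the reactant end of the path, then S3-C7 measuring 2.82 Å at the transition state. The forecast of 2.50 Å for S3-C7 was 0.32 Å too short.

For the last question you need one more convention: bond orders are Wiberg bond orders in the IAO basis and charges are IAO charges, at B3LYP-D3(BJ)/def2-SVP. Look at the migrating group first. The reactant end has 0.22 e on S3 at the reactant end of the path and -0.23 e on N8, and the transition state has -0.03 e on S3 at the transition state and -0.33 e on N8. Within that group the saddle point shows C1-S3 with a bond order of 1.57 and N8-C1 with a bond order of 2.34. The allyl unit there has C7-C5 with a bond order of 1.66 and C5-C9 with a bond order of 1.29.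

And the two bonds that the drawing makes and breaks? You find N8-C9 with a bond order of 0.32 and S3-C7 with a bond order of 0.20. N8-C9 has covered 33% of the way to its product bond order, and S3-C7 has covered 78% of the way to its product bond order. At the transition state, N8-C9 is less advanced than S3-C7. Which motion carries the imaginary mode? Of the stretching of the two forming and breaking bonds in the imaginary mode, N8-C9 makes up 70%. The two forming and breaking bonds have made 56% of their change in bond order on average at the transition state. The blind forecast that the transition state would be central holds: the transition state is central.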